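Bonds to make and break, named by atom label, are what to pin down in `Fc1ccc([C:2]#[N+:8][S-:5])cc1.C[C:4]#[C:3]Br>>C[c:4]1[s:5][n:8][c:2](-c2ccc(F)cc2)[c:3]1Br`. As drawn, from left to right, this step is a 1,3-dipolar cycloaddition of a nitrile sulfide to an alkyne. Two bonds form: C2-C3 and S5-C4. No bond breaks outright. C2-N8 and C3-C4 both remain links between the same two atoms, each drawn as a triple bond on the left and as a ring bond on the right.

Start with the left-hand molecule, `Fc1ccc([C:2]#[N+:8][S-:5])cc1`. Its reacting chain runs through C2 and N8 to S5. C2 is triple-bonded to N8, N8 carries the formal positive charge, and S5, the terminal atom, carries the formal negative charge. Beyond N8, the only substituent on C2 is a benzene ring with fluorine at the para position. The other molecule, `C[C:4]#[C:3]Br`, is an alkyne with C3 and C4 as its triple-bonded carbons. C3 bears bromine, C4 bears a methyl group, and neither carbon has a hydrogen on it.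

The labels fix the pairing as drawn: C2, the carbon of the nitrile sulfide, bonds to the bromine-bearing C3, and S5, the sulfur end, bonds to the methyl-bearing C4. The sulfur stays attached to N8 throughout, and the carbon-fluorine and carbon-bromine bonds stay intact. What is new in `C[c:4]1[s:5][n:8][c:2](-c2ccc(F)cc2)[c:3]1Br` is an uncharged five-membered isothiazole ring made of S5, N8, C2, C3 and C4, with the fluorophenyl group on C2, bromine on C3 and methyl on C4.

Gas phase, electronic energies, barriers from the separated molecules; the geometries come from B3LYP-D3(BJ)/def2-SVP. Between B3LYP-D3(BJ)/def2-SVP and B3LYP-D3(BJ)/def2-TZVP this step's barrier moves by +2.0 kcal/mol: from 8.9 kcal/mol to 10.9 kcal/mol. Among the 298 steps of its class computed alike the median move is +2.4 kcal/mol; between +1.8 kcal/mol and +3.4 kcal/mol lie eight of ten: this step lies inside that span. In eight of ten or more of these steps the class's median, added to the barrier at B3LYP-D3(BJ)/def2-SVP, gave the barrier at B3LYP-D3(BJ)/def2-TZVP to within 1.0 kcal/mol: on a next step of the class computed alike allow for that much. Tried on this step: 11.3 kcal/mol expected, 10.9 kcal/mol found at B3LYP-D3(BJ)/def2-TZVP: off by 0.4 kcal/mol, inside the allowance.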